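Here is the step on the board: `[N-:9]=[N+:2]=[O:5].Clc1cccc([C:6]#[CH:1])c1>>Clc1cccc(-[c:6]2[n:9][n:2][o:5][cH:1]2)c1`. Let us read off what sits where. On the alkyne, C6 carries the chlorophenyl ring, with the chlorine meta to the alkyne, and C1 carries a hydrogen and no other group. On the other partner, N2 stands in the middle, bonded to O5 on one side and N9 on the other. O5 bears no formal charge, while N2 bears the formal positive charge and N9 the formal negative charge.

The step drawn here, read from left to right, is a 1,3-dipolar cycloaddition of nitrous oxide to an alkyne.

The drawing joins O5 to C1, the end of the alkyne with the hydrogen, and N9 to C6, the end with the ring. So two bonds form, O5-C1 and N9-C6. The drawn product holds a new ring of five atoms. Its members are N9, N2, O5, C1 and C6, and the chlorophenyl ring hangs on C6.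

We want three answers from the path: where the transition state lies, how high it stands, and how far the forming bonds have come there. Before we walk it, we settle our terms: energies are given in electronic energy at B3LYP-D3(BJ)/def2-SVP in the gas phase and a barrier is counted from the complex of the two partners, unless something else is named. For the bonds, the bond orders are of Wiberg's kind, in the IAO basis.

We start from the reactant end with our eyes on the gaps O5-C1 and N9-C6: 27% into the stretch of the path in which the bonds change, the electronic energy at B3LYP-D3(BJ)/def2-SVP in the gas phase stands at 27.8 kcal/mol above the complex of the two partners; O5-C1 is 2.16 Å long (bond order 0.23), N9-C6 is 2.16 Å long (0.27). Where does the transition state lie? The transition state comes at 33% of the stretch of the path in which the bonds change. How high does that put the barrier? The calculation gives a barrier that comes to 28.5 kcal/mol above the complex of the two partners, in electronic energy at B3LYP-D3(BJ)/def2-SVP in the gas phase. Beside it stands a barrier that comes to 32.4 kcal/mol above the complex of the two partners, in electronic energy at ωB97M-V/def2-TZVP//B3LYP-D3(BJ)/def2-SVP in the gas phase. How far have the two forming bonds come at that saddle point? At the transition state the two forming bonds stand, on average, at 27% of their change in bond order; under 40% counts as early and over 60% as late, so it is early; the per cent of the stretch measures something else, the place on the way. Along the path the bonds change in one stage.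

We go on along the path and read O5-C1 and N9-C6 again: 97% into the stretch of the path in which the bonds change, the electronic energy at B3LYP-D3(BJ)/def2-SVP in the gas phase stands at 30.5 kcal/mol below the complex of the two partners; O5-C1 is 1.42 Å long (bond order 1.09), N9-C6 is 1.46 Å long (1.14). Mind you, the point at 97% of that stretch is not the path's end: its energy stands 10.2 kcal/mol above the minimum at the product end of the path. The step comes with a reaction energy that comes to -40.7 kcal/mol between the minima at the two ends of the path, in electronic energy at B3LYP-D3(BJ)/def2-SVP in the gas phase.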